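`[CH:6]#[N+:7][O-:2].C/[N:3]=[CH:8]/CC(F)(F)F`

I start with the ring of five reacting atoms, C6, N7, O2, C8 and N3, in `[CH:6]#[N+:7][O-:2].C/[N:3]=[CH:8]/CC(F)(F)F>>C[N:3]1[CH:6]=[N:7][O:2][C@@H:8]1CC(F)(F)F`. One molecule is `[CH:6]#[N+:7][O-:2]`, with the chain C6, N7, O2. The other is `C/[N:3]=[CH:8]/CC(F)(F)F`, with its double bond between N3 and C8. Two bonds form: C6-N3 and O2-C8. N3-C8 drops to a single bond. C6-N7 is drawn triple in the reactant and double in the product. The ring is closed, and I have my bonds.

Now the one change. In the second reaction, a trifluoromethyl group replaces the hydrogen on C6, and the molecule becomes `FC(F)(F)[C:6]#[N+:7][O-:2]`. The other molecule stays exactly as it was. The group sits directly on C6, an atom that takes a new bond. O2, two bonds from C6, takes the other new bond.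

I put down my questions. What does this one group do to the barrier? What happens at the new bond on the atom that carries it? What happens at the other new bond?

The barrier comes first, and I need an energy for it. What follows is electronic energy at ωB97M-V/def2-TZVP on geometries from B3LYP-D3(BJ)/def2-SVP in the gas phase wherever nothing else is named, with each barrier counted from the separated molecules. In the calculation, from the hydrogen member to the trifluoromethyl member the barrier in electronic energy above the separated molecules at ωB97M-V/def2-TZVP//B3LYP-D3(BJ)/def2-SVP in the gas phase goes down by 4.6 kcal/mol, from 13.1 kcal/mol to 8.5 kcal/mol.

Next I look at each transition state in turn. The bond orders are of Wiberg's kind, in the IAO basis and the charges are IAO charges, at B3LYP-D3(BJ)/def2-SVP. I place both on the path: the transition state is early in both members.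

The group stands on C6. The bond to ask about now is C6-N3. I take it along with the charges on the atoms of the other new bond. The two members are about the same in the share of its change in bond order that C6-N3 has made, the charge on O2 and the charge on C8, all at the transition state.

I move on to O2-C8. How far has it come in each member? The share of its change in bond order that O2-C8 has made at the transition state of the trifluoromethyl member, 7%, is smaller than that at the transition state of the hydrogen member, 16%. Inside the trifluoromethyl member I compare the two new bonds directly: at the transition state of the trifluoromethyl member, C6-N3 is further along than O2-C8.

Now the charges on the two atoms of the new bond at the group. I take C6, the atom that carries the group. The charge on C6 at the transition state of the hydrogen member, -0.10 e, is more negative than that at the transition state of the trifluoromethyl member, -0.03 e. Then I take N3, at the other end of that bond. The charge on N3 at the transition state of the trifluoromethyl member, -0.15 e, is more positive than that at the transition state of the hydrogen member, -0.20 e.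

Where does each reaction end? As computed, the reaction energy in electronic energy between the separate, relaxed molecules of the two sides at ωB97M-V/def2-TZVP//B3LYP-D3(BJ)/def2-SVP in the gas phase for the hydrogen member, -44.5 kcal/mol, is higher than that for the trifluoromethyl member, -49.5 kcal/mol.

I go back to the barriers once. The calculation also has it that the barrier in electronic energy above the separated molecules at B3LYP-D3(BJ)/def2-SVP in the gas phase for the trifluoromethyl member, 3.1 kcal/mol, is lower than that for the hydrogen member, 9.0 kcal/mol.

One question remains. Does the barrier go along with the charge on N3 in this pair?

In this pair the lower barrier in electronic energy above the separated molecules at ωB97M-V/def2-TZVP//B3LYP-D3(BJ)/def2-SVP in the gas phase goes with the less negative charge on N3 at the transition state.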